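What sits on the reacting atoms? In the reactant `C=[C:2](C)/[C:6](N)=[C:4](/N)[NH:8]N`, C2 is the inner carbon of an isopropenyl group: it carries a methyl group, a double bond to a methylene end, and a single bond to C6. C6 bears an amino group and is doubly bonded to C4. C4 bears a second amino group and the hydrazinyl nitrogen N8, which carries one hydrogen and a terminal amino group.

Which bonds have to change? The products are `C=[C:2](C)[NH:8]N` and `N[C:6]#[C:4]N`. N8-C2 forms, C6-C2 breaks and N8-C4 breaks. The drawn double bond between C4 and C6 is a triple bond in the second product. The four reacting atoms form a ring of four atoms at the transition state.

What would one expect from the structures alone? The forecaster reasoned that two strong single bonds are given up for one single bond and one pi bond. It reasoned that the products should therefore lie high in energy, and that a four-centre extrusion should add a large intrinsic cost of its own. The forecaster thought that the lone pair on N8 could let the new bond to C2 develop early. It expected N8-C4 to be strongly stretched at the saddle point, because the amino group on C4 should stabilise the cationic character left at that carbon. The forecaster judged that the new N8-C2 contact would still be forming there, so it concluded that the cleavage of N8-C4 would be the further along of the two.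

Bond orders (Wiberg, IAO basis) and IAO charges are ours, at B3LYP-D3(BJ)/def2-SVP on the geometries of the RGD1 data set. The saddle point and the energies are that set's own: electronic energies at B3LYP-D3/TZVP in the gas phase, each side as the set optimised it, each molecule on its own. The set assigned the saddle point to this reaction with a trained classifier, and it reports no path followed from it at a DFT level.

How long are the three bonds at the saddle point? The optimised structure has N8-C2 at 1.55 Å and C6-C2 at 1.61 Å and N8-C4 at 2.10 Å at the transition state. For the breaking bond to nitrogen, the forecast of 2.10 Å for N8-C4 is exactly the calculated value and counts as a hit. The forecast of 1.75 Å for N8-C2 is 0.20 Å longer than the calculated value.

How far has each bond come? In bond order, N8-C2 has made 73% of its change in bond order, and N8-C4 has made 69% of its change in bond order. The blind forecast that N8-C4 would be further along than N8-C2 at the transition state stays open: the calculation does not settle it. The carbon-carbon bond is the third to ask about: C6-C2 has made 22% of its change in bond order at the transition state. N8-C2 is further along than C6-C2 at the transition state, and N8-C4 is further along than C6-C2 at the transition state.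

Which side does the saddle point look like? By the same measure, the three forming and breaking bonds have made 55% of their change in bond order on average at the transition state, and the transition state is central.

How high is the barrier? The calculation finds an 83.9 kcal/mol barrier above the reactant. On this energy, the blind forecast of 95.0 kcal/mol for the barrier lies 11.1 kcal/mol over the calculated value.

How do the two sides compare? Between reactant and products stands a reaction energy that comes to 43.0 kcal/mol. The way back has a 40.9 kcal/mol reverse barrier above the separate products.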